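Start with the groups on the reacting atoms, all of which you can read straight off the drawing: `c1ccc([C:3]#[N+:1][CH2-:8])cc1.c1coc([C:6]#[CH:4])n1>>c1ccc([C:3]2=[N:1][CH2:8][C:6](c3ncco3)=[CH:4]2)cc1`. What sits on C3? A phenyl ring, joined directly. What sits on C8? Two hydrogens, and its one other neighbour is N1. Now turn to the second molecule: C6 bears an oxazole ring, attached through the ring carbon that stands between the ring oxygen and the ring nitrogen, and C4 bears one hydrogen. The step drawn here, read from left to right, is a 1,3-dipolar cycloaddition of a nitrile ylide to an alkyne.

What are the two molecules, atom by atom? In `[CH2-:8][N+:1]#[C:3]c1ccccc1` you have a chain of three heavy atoms: C3 is triply bonded to N1, and N1 is singly bonded to C8. The formal charges are drawn on that chain, plus on N1 and minus on C8. In `[CH:4]#[C:6]c1ncco1` the triple bond runs between C4 and C6, so C4 is the terminal carbon of the alkyne, and C6 is the carbon joined to the oxazole ring.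

Which bonds have to form? There are two. C3-C4 forms, linking the phenyl-bearing end of the ylide to the hydrogen-bearing carbon of the alkyne. C8-C6 forms, linking the methylene end of the ylide to the oxazole-bearing carbon, and this closes the ring. And which bonds break? None as drawn: every atom of both reactants is still there in `C1=C(c2ncco2)CN=C1c1ccccc1`.

Walk round the new ring in the product: C3, N1, C8, C6, C4 and back to C3, five atoms in all. What has become of the multiple bonds? C4-C6 is drawn triple in the alkyne and double in the product. The carbon-nitrogen triple bond of the ylide is drawn double in the product, between the same two atoms.

Where does each group end up? The phenyl ring stays on C3, which now has N1 and C4 as its ring neighbours. The oxazole ring stays on C6, with C8 and C4 as ring neighbours. C4 keeps its hydrogen, and C8 keeps its two, as a methylene group between N1 and C6. The product is drawn as a neutral molecule, with its formal charges gone.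

At B3LYP-D3(BJ)/def2-SVP in the gas phase: electronic energies, counted from the complex of the two partners; a bond's progress is the share made of its change in Wiberg bond order between the path's two ends. 6.9 kcal/mol is the barrier, -93.8 kcal/mol the reaction energy. The saddle point has C3-C4 at 2.50 Å (bond order 0.20) and C8-C6 at 2.55 Å (bond order 0.16). There the two forming bonds have come 16% of their way on the mean; in its class, 207 steps computed alike, the median is 19% and eight of ten lie between 16% and 20%: this step lies at the lower edge of that span, within a point of its end. These steps split at their median reaction energy, -86.8 kcal/mol: the more downhill half has its saddle points at a median of 18%, the other half at 19%: within a point of each other: in this class the two halves do not part; this step is of the more downhill half. Beside two other classes computed alike, from the most downhill on, each with its median reaction energy and the median of how far the bonds have come at its saddle points: this step's own class, 207 steps: -86.8 kcal/mol, 19%; 97 steps of the kind a [2,3]-sigmatropic rearrangement of an allylic sulfoxide or selenoxide (the Mislow-Evans type): -10.3 kcal/mol, 45%; 494 steps of the kind a retro-hetero-Diels-Alder loss of carbon dioxide from a 3,6-dihydro-2-pyranone to a diene: -0.4 kcal/mol, 53%. On a next step of this step's class allow for 3 points to either side of the class's median: eight of ten or more of its steps lie within that. At the more reliable ωB97M-V/def2-TZVP the median reaction energy for the [2,3]-sigmatropic rearrangement of an allylic sulfoxide or selenoxide would be about -1 kcal/mol in place of -10.3 kcal/mol. In solution an allylic sulfoxide is as a rule more stable than its sulfenate, so that rearrangement usually runs slightly uphill.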